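Study notes on one barrier. The reaction as drawn: `[CH:7]#[N+:5][NH-:1].c1coc([C:8]#[CH:9])c1>>c1coc(-[c:8]2[nH:1][n:5][cH:7][cH:9]2)c1`. In `[CH:7]#[N+:5][NH-:1]`, C7 carries one hydrogen and is triple-bonded to the positively charged N5, and N1 next to N5 carries one hydrogen and the negative charge. In `[CH:9]#[C:8]c1ccco1`, C8 bears the furan ring directly, and C9 is the terminal carbon of the triple bond with its one hydrogen. C7-C9 forms and N1-C8 forms, so a ring of five atoms closes, and the furan ring on C8 ends up right beside the nitrogen that keeps its hydrogen.

The step drawn here, read from left to right, is a 1,3-dipolar cycloaddition of a nitrile imine to an alkyne.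

From the structures alone, the dipole would be a reactive, high-energy species with a narrow frontier orbital gap, and it should engage an alkyne easily. The forecaster reasoned that the furan ring in conjugation with the alkyne should help the orbital interaction both ways. It argued that N1 going to C8 would run against the natural orbital polarization, a premise that is probably mistaken, as this is the usual orientation for a nitrile imine with a terminal aryl alkyne. On that premise it expected some extra barrier from this orientation, but the forecaster judged the reactivity of the dipole to be the stronger effect. The forecaster reasoned that two new sigma bonds and an aromatic ring in place of two pi bonds and a high-energy dipole should make the step strongly downhill.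

Now the numbers. The setting, unless another is named: electronic energy, ωB97M-V/def2-TZVP//B3LYP-D3(BJ)/def2-SVP, the gas phase, with a barrier measured from the separated molecules. The calculation gives the saddle point a barrier of 7.8 kcal/mol at ωB97M-V/def2-TZVP//B3LYP-D3(BJ)/def2-SVP in the gas phase, in electronic energy, above the separated molecules. The blind forecast of 11.0 kcal/mol for the barrier in electronic energy above the separated molecules at ωB97M-V/def2-TZVP//B3LYP-D3(BJ)/def2-SVP in the gas phase turned out 3.2 kcal/mol too high.

Now the kinds of energy, working outward from that bare electronic number. Next along the ladder stands a barrier of 8.8 kcal/mol at ωB97M-V/def2-TZVP//B3LYP-D3(BJ)/def2-SVP in the gas phase, in electronic energy with zero-point energy, above the separated molecules. One rung on sits a barrier of 8.3 kcal/mol at ωB97M-V/def2-TZVP//B3LYP-D3(BJ)/def2-SVP in the gas phase, in enthalpy, above the separated molecules.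

The free energy of activation is the free-energy gap between the transition state and the starting molecules, the quantity that enters a rate constant. The climb then comes to a barrier of 19.8 kcal/mol at ωB97M-V/def2-TZVP//B3LYP-D3(BJ)/def2-SVP in the gas phase, in free energy (harmonic, 1 atm), above the separated molecules. A different handling of the soft vibrations brings a barrier of 20.4 kcal/mol at ωB97M-V/def2-TZVP//B3LYP-D3(BJ)/def2-SVP in the gas phase, in free energy (low modes after Grimme, 1 atm), above the separated molecules. A change of standard state gives a barrier of 17.9 kcal/mol at ωB97M-V/def2-TZVP//B3LYP-D3(BJ)/def2-SVP in the gas phase, in free energy (harmonic, 1 M), above the separated molecules. Both changes at once give a barrier of 18.5 kcal/mol at ωB97M-V/def2-TZVP//B3LYP-D3(BJ)/def2-SVP in the gas phase, in free energy (low modes after Grimme, 1 M), above the separated molecules.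

Now where the step leads. The path ends with a reaction energy of -109.4 kcal/mol at ωB97M-V/def2-TZVP//B3LYP-D3(BJ)/def2-SVP in the gas phase, in electronic energy, between the minima at the two ends of the path. The calculation also holds a reaction energy of -106.0 kcal/mol at B3LYP-D3(BJ)/def2-SVP in the gas phase, in electronic energy, between the minima at the two ends of the path. The step further shows a reaction energy of -113.4 kcal/mol at ωB97M-V/def2-TZVP//B3LYP-D3(BJ)/def2-SVP in the gas phase, in electronic energy, between the separate, relaxed molecules of the two sides. The blind forecast of -78.0 kcal/mol for the reaction energy in electronic energy between the separate, relaxed molecules of the two sides at ωB97M-V/def2-TZVP//B3LYP-D3(BJ)/def2-SVP in the gas phase turned out 35.4 kcal/mol too high.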